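What does this step do to the bonds of the triazine and the alkyne, and how high is its barrier?

In the reaction as drawn, `c1n[cH:7][n:5][n:8][cH:3]1.FC(F)(F)c1cccc(C[C:6]#[CH:1])c1>>FC(F)(F)c1cccc(C[c:6]2[cH:7]nc[cH:3][cH:1]2)c1.[N:8]#[N:5]`, C3 and C7 of the triazine each bear one hydrogen, C1 of the alkyne bears one hydrogen, and C6 bears a methylene group that links it to a benzene ring with a trifluoromethyl group in the meta position. As drawn, from left to right, this step is a Diels-Alder reaction of a triazine or pyridazine with an alkyne in which dinitrogen leaves in the same kinetic step. From the saddle point the path followed at this level leads down to the aromatic ring and dinitrogen and passes the bicyclic adduct's geometry without stopping at a minimum.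

In the triazine ring, C3 is bonded to N8 and to a ring carbon that carries a hydrogen, and C7 is bonded to N5 and to the third ring nitrogen. N8 and N5 are bonded to each other, and they link C3 to C7 along one side of the ring. The alkyne is terminal: C1 is its end carbon, C6 its inner carbon, and C1-C6 is its triple bond. Two bonds form between the molecules, C3-C1 and C7-C6. Two bonds of the triazine break, C3-N8 and N5-C7. N8 and N5 end as dinitrogen, and N8-N5 becomes its triple bond. The new ring is a pyridine, and C1-C6 becomes one of its ring bonds. In that ring, C3, C1 and C7 each bear one hydrogen, C7 stands next to the ring nitrogen, and C6 bears the methylene group.

One level throughout, B3LYP-D3(BJ)/def2-SVP, gas phase, geometries and harmonic frequencies included; in this class two molecules meet at the saddle point; each barrier is taken from the separated molecules. The energy that vibrations keep at absolute zero, the zero-point energy, differs between starting point and saddle point: that difference is added to the electronic barrier. This step's barrier: 18.5 kcal/mol in electronic energy, 19.4 kcal/mol with zero-point energy; the correction is +0.9 kcal/mol. A median correction of +0.8 kcal/mol comes from 296 counted steps of the class; the range +0.5 kcal/mol to +1.1 kcal/mol covers four of five; the step told here lies inside that range. Add 0.8 kcal/mol to a further step's electronic barrier to estimate its barrier with zero-point energy; of the class's counted steps at least four in five lay within the margin, 0.3 kcal/mol. This step's own sum, 19.3 kcal/mol, misses the computed 19.4 kcal/mol by 0.1 kcal/mol: inside the margin.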